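`[Rh+2:4]<-1<-2<-3<-4(<-[c]5([c]1(C)[c-]2(C)[c]4(C)[c]35C)C)(<-[n:5]1c(ccc2c1cncc2)-c1ccnc([cH:6]1)F)[O:1]C(=[O:3])C`

A: Both sides of this step keep N5 on Rh4, keep the fused pair of six-membered rings around N5, and keep the fluorine on its pyridine ring. Here is the step. `[Rh+2:4]<-1<-2<-3<-4(<-[c]5([c]1(C)[c-]2(C)[c]4(C)[c]35C)C)(<-[n:5]1c(ccc2c1cncc2)-c1ccnc([cH:6]1)F)[O:1]C(=[O:3])C>>[Rh+2:4]<-1<-2<-3<-4<-5(<-[O:1]=C(C)[OH:3])([c:6]6c(-c7ccc8ccncc8[n:5]17)ccnc6F)<-[c]1(C)[c]2([c-]3(C)[c]4(C)[c]15C)C`

B: In kind, the step is a metalation of an aromatic carbon by rhodium, with the proton passed to a bound carboxylate.

A: Where do the figures come from?

B: Energies and structures rest on a neural network potential named OrbMol v2.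

A: Which bonds change?

B: By the drawing, Rh4-C6 and H6-O3 form, and C6-H6 breaks. H6 sits on C6 at the start, between the carbon that carries the fluorine and the carbon that links the pyridine ring to the fused rings.

A: What sits on the metal?

B: The ligands on Rh4 at the start include pentamethylcyclopentadienyl and acetate, alongside N5. Acetate holds on through O1, with O3 free. At the start C6 is within reach of Rh4, a contact that is not drawn. The complex bears one positive charge in all, with no counterion. This is one step of the cycle, from a complex treated as formed.

A: At the end, O1 stays on Rh4 as the carbonyl oxygen of acetic acid, and a five-membered ring joins Rh4, N5, C6 and the two carbons of the link between the rings. A blind forecast came first; it saw the structures, the kind of step and a remark on the starting form, and no number.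

B: The forecaster reasoned that the overall positive charge kept the metal strongly electrophilic, and that N5 held C6 near Rh4, leaving little reorganisation and a fairly low barrier. It judged H6 unusually acidic, on a carbon beside the ring fluorine in an electron-poor pyridine ring, and it thought that this fluorine would strengthen the new Rh4-C6 bond. It weighed some strain from turning the biaryl link towards planarity, and it took acetate for a good but not exceptional base in the gas phase. It reckoned that acetic acid on the metal was a weak ligand, yet the five-membered metallacycle and the strong metal-aryl bond made up for that, giving a mildly downhill step. For the saddle point it pictured the Rh4-C6 bond almost formed and C6-H6 substantially stretched, with the proton partly transferred.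

A: What did the calculation find?

B: OrbMol v2 approximates ωB97M-V/def2-TZVPD; a small network trained at that level on similar steps corrected its electronic energies. Zero-point energy is left out of the electronic energies, and a hydrogen moves in this step. Barriers count from the starting form, as gas-phase electronic energy. The step takes a climb of 4.6 kcal/mol to the saddle point. One initial conformer stands behind the barrier. The barrier is counted from the form with one free carboxylate arm, not from the chelate. The guess for the barrier, 10.5 kcal/mol, proved 5.9 kcal/mol too high.

A: Where does the step finish on that scale?

B: The step ends 12.0 kcal/mol below its start. For end minus start the guess stood at -3.5 kcal/mol, 8.5 kcal/mol too high. The profile also carries a barrier of 16.6 kcal/mol for the way back.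

A: How far has the metal reached towards the carbon?

B: Rh4-C6 stands at 2.23 Å at the saddle point, against 2.58 Å at the start and 2.04 Å at the end. The guess for Rh4-C6 at the transition state, 2.17 Å, came out 0.06 Å too short.

A: How does the hydrogen travel?

B: At the start C6-H6 is 1.09 Å, at the saddle point 1.29 Å. On C6-H6 at the saddle the forecaster offered 1.35 Å, which is 0.06 Å too long. H6-O3 is 1.35 Å at the saddle point and 0.98 Å at the end. The angle C6-H6-O3 measures 169° at the saddle point.

A: What do the other atoms on the metal do?

B: Rh4-O1 goes from 2.04 Å through 2.10 Å at the transition state to 2.17 Å. At the start Rh4-N5 is 2.15 Å, at the transition state 2.14 Å, at the end 2.13 Å. The angle N5-Rh4-C6 is 75° at the saddle and 77° at the end. At the saddle point the angle O1-Rh4-C6 comes to 98°.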